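The bonds to be made and broken in this step are read from its drawing: `[CH:5]#[N+:8][NH-:1].CS(=O)(=O)[C:6](C)=[CH2:9]>>CS(=O)(=O)[C@:6]1(C)[NH:1][N:8]=[CH:5][CH2:9]1`. As drawn, from left to right, this step is a 1,3-dipolar cycloaddition of a nitrile imine to an alkene. Two bonds have to be made, C5-C9 and N1-C6, and no pair of bonded atoms comes fully apart. Two molecules stand on the left. The nitrile imine is an open chain of three heavy atoms: C5 carries one hydrogen and a triple bond to N8, which bears the formal positive charge, and N8 is singly bonded to N1, which carries one hydrogen and the formal negative charge. In the alkene, a terminal methylene carbon, C9, is doubly bonded to C6, and C6 carries a methyl group and a methylsulfonyl group. One neutral molecule stands on the right: a five-membered ring running through C6, N1, N8, C5 and C9. In this ring C5-N8 is drawn as a double bond, and C9-C6 drops to a single bond. C6 now holds four different substituents, namely the methyl group, the methylsulfonyl group, N1 and C9, and it is drawn with one defined configuration. The comparison is of electronic energies in the gas phase; a reaction energy is the difference between the separate, relaxed molecules of the two sides; both levels are run on one set of geometries, from B3LYP-D3(BJ)/def2-SVP. This step's reaction energy reads -68.5 kcal/mol at M06-2X/def2-TZVP and -71.4 kcal/mol at ωB97M-V/def2-TZVP; that is a shift of -2.9 kcal/mol. Over 323 counted steps of this class, shifts run from -4.1 kcal/mol to -2.9 kcal/mol in eight cases of ten, with a median of -3.4 kcal/mol; this step is among those counted and lies at the upper end of that span. On a further step of the class, the reaction energy at ωB97M-V/def2-TZVP is estimated as the one at M06-2X/def2-TZVP less 3.4 kcal/mol, allowing 0.7 kcal/mol, as far as that span reaches from the median; it is the shift's spread that the margin measures: how near either level comes to the true value is another matter. On this step: -68.5 kcal/mol less 3.4 kcal/mol gives -71.9 kcal/mol, against -71.4 kcal/mol at ωB97M-V/def2-TZVP, a gap of 0.5 kcal/mol, inside the margin.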